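`C[C:4](O)=[O:3].C[O:1][CH:5](C)[CH3:8]`

Look at the bonds you have to make and break: O1-C4 forms and H8-O3 forms, while C8-H8 breaks and C5-O1 breaks. The partners are the acid `C[C:4](=[O:3])O` and the ether `C[O:1][CH:5](C)[CH3:8]`. In the acid, C4 carries a methyl group, a hydroxyl group and the doubly bonded O3. In the ether, O1 carries a methyl group and sits on C5, and C5 holds two methyl groups, one of which is C8 with H8 on it. What comes out? The alkene `[CH2:8]=[CH:5]C` and `C[O:1][C:4](C)(O)[OH:3]`, in which C4 holds O1 and two hydroxyl groups. In the drawn structures C4-O3 drops to a single bond and C5-C8 rises to a double bond. Count the reacting atoms and you find that they close a ring of six at the transition state. Now the open questions. How long are the four changing bonds at the saddle point, and which of them has changed by the greater share?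

The energies are electronic energies at B3LYP-D3/TZVP in the gas phase, each side as the set optimised it, each molecule on its own: the energies and the saddle point come from the RGD1 data set, which assigned the saddle point to this reaction with a trained classifier and reports no path followed from it at a DFT level. Ours are the bond orders (Wiberg, IAO basis) and the IAO charges, at B3LYP-D3(BJ)/def2-SVP on the set's geometries.

The optimised saddle point shows 1.69 Å for O1-C4 and 1.37 Å for H8-O3 and 1.27 Å for C8-H8 and 2.08 Å for C5-O1 at the transition state. How much bonding sits behind those distances? For the two bonds to O1, you have O1-C4 with a bond order of 0.57 and C5-O1 with a bond order of 0.35. On how these two compare: C5-O1 and O1-C4 are about equally far along at the transition state. And the hydrogen H8, held between C8 and O3? Here C8-H8 stands at 44% of its change in bond order at the transition state, and H8-O3 stands at 37% of its change in bond order. Set the ether's two breaking bonds side by side: at the transition state, C5-O1 is further along than C8-H8. Where does that place the saddle point between the two sides? In the calculation on average the four forming and breaking bonds stand at 51% of their change in bond order at the transition state, and the saddle point is central.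

Only now ask how high the climb is. The calculation finds a barrier of 54.6 kcal/mol above the separate reactants. How do the two sides compare? The computed answer is a reaction energy of 15.9 kcal/mol. For the way back, alkene plus `COC(C)(O)O`, you have a reverse barrier of 38.7 kcal/mol above the separate products. A second calculation, at the more reliable ωB97M-V/def2-TZVP//B3LYP-D3(BJ)/def2-SVP and with each molecule at its lowest located minimum, gives this step a forward barrier of 64.0 kcal/mol. That calculation also gives this step a reaction energy of +20.7 kcal/mol.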